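`Fc1c(F)c(F)c([C:1]([CH:3]=[C:5]=[O:6])=[O:2])c(F)c1F.C1C[C:9](=[O:7])C1`

On seeing the two structures, the forecaster thought of a ring closure in which one molecule lends four atoms and the other lends two. The four atoms would be O2, C1, C3 and C5 of the ketene-bearing molecule, and the two would be O7 and C9 of the four-membered cyclic ketone. The drawn product is a six-membered ring with two oxygens in it, joined at a spiro carbon to the cyclobutane ring, which stays as it is. Two bonds must form: O2-C9 forms and C5-O7 forms.

The forecaster reasoned that the two new bonds would differ in character. It thought the central ketene carbon C5 should be strongly electrophilic, and that the ketone oxygen O7 could attack it with a lone pair. The forecaster expected this attack to carry the system to the top of the hill. The acyl oxygen O2 was thought to be a weak nucleophile, and C9 was expected to become receptive only once the ketone carbonyl had begun to give way. The contact from O2 to C9 should therefore still be long at the top. The forecaster argued that the pentafluorophenyl group on C1 would pull electrons out of the ketene partner, and that this should sharpen the appetite of C5. It reasoned that the four-membered ketone should find some relief as C9 becomes tetrahedral. The forecaster judged that trading a cumulated double bond and a carbonyl for two single bonds should release energy. The forecaster inferred that the transition state would come early, and that the barrier should be easy to cross but still plainly there.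

Now to the calculation, and to names: partner A is `[O:6]=[C:5]=[CH:3][C:1](=[O:2])c1c(F)c(F)c(F)c(F)c1F`, which bears C1, O2, C3, C5 and O6, and partner B is `[O:7]=[C:9]1CCC1`, which bears O7 and C9. The optimised saddle point carries a single imaginary frequency of 167i cm-1. Within that motion, C5-O7 makes up 59% of the stretching of the two forming bonds in the imaginary mode, and O2-C9 makes up 41% of the stretching of the two forming bonds in the imaginary mode.

The geometry comes next, one bond at a time. The attack of the ketone oxygen on the ketene carbon appears in the saddle point as C5-O7 measuring 1.87 Å at the transition state. The forecast of 1.85 Å for C5-O7 came out 0.02 Å too short, which counts as a hit. For reference, the finished ring has C5-O7 measuring 1.38 Å at the product end of the path. The other contact, from the acyl oxygen to the ketone carbon, shows up as O2-C9 measuring 2.26 Å at the transition state. On this distance, the forecast of 2.45 Å for O2-C9 came out 0.19 Å too long. In the finished ring the calculation has O2-C9 measuring 1.43 Å at the product end of the path.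

How far has the bonding come at that point? A word on the bookkeeping: the bond orders are of Wiberg's kind, in the IAO basis and the charges are IAO charges, at B3LYP-D3(BJ)/def2-SVP. By this count, C5-O7 stands at 36% of its change in bond order at the transition state, and O2-C9 stands at 14% of its change in bond order. The old bonds of the skeleton can be read alongside: the ketone carbonyl has a C9-O7 bond order of 1.64, and the acyl carbonyl has an O2-C1 bond order of 1.61. Electron density has moved between the molecules as well: partner A has taken up 0.20 e of charge at the transition state. The frontier orbitals can be set beside that: the gap from the HOMO of partner A to the LUMO of partner B at B3LYP-D3(BJ)/def2-SVP, 6.7 eV, is larger than the gap from the HOMO of partner B to the LUMO of partner A at B3LYP-D3(BJ)/def2-SVP, 4.5 eV. Across the pair of new bonds, on average the two forming bonds stand at 25% of their change in bond order at the transition state. As to where the transition state lies along the path, the blind forecast that the transition state would be early holds: the transition state is early.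

That leaves the energies, and a convention for them: the level is ωB97M-V/def2-TZVP//B3LYP-D3(BJ)/def2-SVP in the gas phase and the energies are given in electronic energy, unless something else is named; a barrier is counted from the separated molecules. The overall change from the two molecules to the spiro ring comes out as a reaction energy of -29.8 kcal/mol in electronic energy between the separate, relaxed molecules of the two sides at ωB97M-V/def2-TZVP//B3LYP-D3(BJ)/def2-SVP in the gas phase. At the level of the geometry the barrier can be split into what it costs to bend each molecule into shape and what the two get back from each other: the 17.6 kcal/mol of electronic energy to distort partner A, the 2.8 kcal/mol of electronic energy to distort partner B and the electronic interaction energy of -24.0 kcal/mol between them add up to the barrier of -3.6 kcal/mol in electronic energy above the separated molecules at B3LYP-D3(BJ)/def2-SVP in the gas phase. Placing the system in a continuum changes the figure: going from the gas phase to the SMD (solvation model based on density) continuum model of toluene at B3LYP-D3(BJ)/def2-SVP, in electronic energy, raises the barrier, counted from the separated molecules, by 2.2 kcal/mol, and going from the gas phase to the SMD (solvation model based on density) continuum model of acetonitrile at B3LYP-D3(BJ)/def2-SVP, in electronic energy, raises the barrier, counted from the separated molecules, by 3.1 kcal/mol. Single points on the same geometries with another functional yield a 3.8 kcal/mol barrier in electronic energy above the separated molecules at ωB97X-D/def2-TZVP//B3LYP-D3(BJ)/def2-SVP in the gas phase. The reference method of this account arrives at a 1.3 kcal/mol barrier in electronic energy above the separated molecules at ωB97M-V/def2-TZVP//B3LYP-D3(BJ)/def2-SVP in the gas phase. The blind forecast of 14.0 kcal/mol for the barrier in electronic energy above the separated molecules at ωB97M-V/def2-TZVP//B3LYP-D3(BJ)/def2-SVP in the gas phase came out 12.7 kcal/mol too high.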